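`CC(=O)[CH:9]=[N+:2]=[N-:5].C[C:1]([N+](=O)[O-])=[CH2:6]`

Student: When the diazo ketone adds to the nitroalkene, where on the way does the top of the climb lie, and how do the two new bonds stand there?

Tutor: Start with the ring of atoms in which everything happens. It has five members: C9, N2 and N5 from the diazo compound `CC(=O)[CH:9]=[N+:2]=[N-:5]`, and C1 and C6 from the nitroalkene `C[C:1]([N+](=O)[O-])=[CH2:6]`. C9 carries the acetyl group and one hydrogen. N5 is the terminal nitrogen, drawn with the negative formal charge, and N2 between them is drawn with the positive one. In the alkene, C1 carries the methyl group and the nitro group, and C6 is the methylene end. The whole change is `CC(=O)[CH:9]=[N+:2]=[N-:5].C[C:1]([N+](=O)[O-])=[CH2:6]>>CC(=O)[C@@H:9]1[N:2]=[N:5][C@@:1](C)([N+](=O)[O-])[CH2:6]1`.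

Now read off what has to happen. C9-C6 forms and N5-C1 forms, so the chain of three atoms and the pair of alkene carbons close to a ring. Inside that ring, C9-N2 drops to a single bond and C6-C1 drops to a single bond. The product `CC(=O)[C@H:9]1[CH2:6][C@:1](C)([N+](=O)[O-])[N:5]=[N:2]1` keeps a nitrogen-nitrogen double bond between N2 and N5, and it has two stereocentres, at C9 and at C1. At the transition state, the carbonyl of the acetyl group is s-cis to the reacting C9-N2 bond.

That leaves these questions. Where on the path does the transition state lie? How long are the two forming bonds there, and how long are they near the product end? How high is the barrier? Does the path show one stage or several?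

Two conventions come in here. On the energies, the level is B3LYP-D3(BJ)/def2-SVP in the gas phase and the energies are given in electronic energy, unless something else is named; a barrier is counted from the complex of the two partners. On the bonds, by bond order is meant the Wiberg bond order in the IAO basis.

Look at the gaps between C9 and C6 and between N5 and C1 at the top of the climb: at 40% of the stretch of the path in which the bonds change the electronic energy at B3LYP-D3(BJ)/def2-SVP in the gas phase is 18.6 kcal/mol above the complex of the two partners, with C9-C6 at 2.11 Å (bond order 0.43), N5-C1 at 2.30 Å (0.26). As for the place of this point, judged by how far the bond changes have come, the transition state is early.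

The height of the saddle point is a barrier of 18.6 kcal/mol in electronic energy above the complex of the two partners at B3LYP-D3(BJ)/def2-SVP in the gas phase. On the same geometry, a second functional yields a barrier of 19.9 kcal/mol in electronic energy above the complex of the two partners at ωB97M-V/def2-TZVP//B3LYP-D3(BJ)/def2-SVP in the gas phase.

You also asked how the two bonds go along the path. For the carbon-carbon bond, C9-C6 reaches half of its change at 44% of the stretch of the path in which the bonds change. For the nitrogen-carbon bond, N5-C1 reaches half of its change at 59% of that stretch. On the number of stages, along the path the bonds change in one stage.

What remains is the product end. Look again at the same two distances and at the energy relative to the starting complex: at 97% of the stretch of the path in which the bonds change the electronic energy at B3LYP-D3(BJ)/def2-SVP in the gas phase is 11.0 kcal/mol below the complex of the two partners, with C9-C6 at 1.56 Å (bond order 0.95), N5-C1 at 1.64 Å (0.86).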